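`C[C@H:3]([O:9]N)[C@@:4](C)(O)[NH2:8]`

Look at a ring of four atoms, C3, N8, C4 and O9: this is the ring that the reacting atoms form at the saddle point of the step you see here, `C[C@H:3]([O:9]N)[C@@:4](C)(O)[NH2:8]>>C[C@@H:3]([NH2:8])[C@:4](C)(O)[O:9]N`. A carbon-nitrogen bond forms, a carbon-oxygen bond forms, a carbon-nitrogen bond breaks and a carbon-oxygen bond breaks: this step and the other members of its class, steps that start from one molecule, taken from two public data sets and computed anew, share this pattern of bonds. In the steps of one class the same bonds change and the same ones share an atom; the members have at most 9 non-hydrogen atoms.

What is the reactant? It is one open-chain molecule built on two bonded carbons, C3 and C4. C3 carries a methyl group, a hydrogen and the oxygen O9, and O9 in turn carries a terminal amino group. C4 carries a methyl group, a hydroxyl group and the amino nitrogen N8, and it has no hydrogen.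

Which bonds change? Two bonds break, C3-O9 and C4-N8, and two bonds form, C3-N8 and C4-O9. The nitrogen N8 and the oxygen O9 exchange their carbons.

What is new in the product? C3 now bears an amino group through N8, and C4 now bears O9 with its terminal amino group, which gives C4 two oxygens, the hydroxyl oxygen and O9. Now read the stereo marks in the drawing: C3 and C4 each carry the opposite mark in the product, with the new group written where the old one stood.

In this class one molecule passes through the saddle point; its barriers here are measured from the minimum at the reactant end of the path, at B3LYP-D3(BJ)/def2-SVP, on that level's own geometries and harmonic frequencies, the gas ideal at 1 atm, 298.15 K. Three terms lead from the electronic barrier to the free energy of activation: zero-point energy, thermal enthalpy, and minus the temperature times the entropy, each as a change. For this step the calculation gives 86.7 kcal/mol in electronic energy and 81.7 kcal/mol in free energy: its correction is -5.0 kcal/mol. By itself the entropy term is -1.4 kcal/mol: on one molecule's way to the saddle point, translation and nearly all rotation stay as they were. In the 104 steps counted for this class the median correction is -4.1 kcal/mol, four in five from -5.5 kcal/mol to -2.4 kcal/mol; this step's correction lies inside that range. With only the electronic barrier of a further step in hand: take off 4.1 kcal/mol, keep 1.7 kcal/mol as margin; at least four of five counted steps lay inside. 86.7 kcal/mol less 4.1 kcal/mol leaves 82.6 kcal/mol; computed: 81.7 kcal/mol; the gap, 0.9 kcal/mol, lies inside the margin.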